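Bonds to make and bonds to break: you find them in the labels of this reaction, `C[C:2]#[N+:10][CH-:4]/[CH:1]=[C:9](/c1ccc(Cl)cc1)[CH3:8]>>C/[CH:2]=[N:10]/[CH:4]=[CH:1]\[C:9](c1ccc(Cl)cc1)=[CH2:8]`. H8-C2 has to form, and H8-C8 has to break. As drawn, from left to right, this step is a [1,6] shift of hydrogen from a methyl group, cis to the dipole on the far carbon of the vinyl group, to the nitrile carbon of a C-vinyl nitrile ylide, giving a 2-azatriene.

What do you have on the left? A nitrile ylide, with a formal positive charge on N10 and a formal negative charge on C4, which bears one hydrogen. The nitrile carbon, C2, carries a methyl group and a triple bond to nitrogen. From C4 the chain runs on to C1, which is drawn double to C9. What sits at C9? A para-chlorophenyl group and the methyl group C8, and H8 is one of the three hydrogens of that methyl group.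

And on the right? An azatriene, in which H8 has passed to C2. C2 bears the former H8 beside its methyl group, and its bond to nitrogen is drawn double. How many hydrogens does C8 hold here? Two, and it forms the methylene end of the chain. Where do the other double bonds lie? C8-C9 rises to a double bond, C9-C1 drops to a single bond, and C1-C4 rises to a double bond. What of the charges? The right side has none: N10 is a neutral nitrogen with two neighbours, C2 and C4.

One set of geometries, optimised at B3LYP-D3(BJ)/def2-SVP, serves both levels; electronic energies in the gas phase are used throughout; by reaction energy is meant the difference between the reactant and the product, each at its lowest located minimum. For this step the calculation gives a reaction energy of -18.9 kcal/mol at B3LYP-D3(BJ)/def2-SVP and of -26.0 kcal/mol at ωB97M-V/def2-TZVP: a shift of -7.1 kcal/mol. Within the class, over 166 counted steps, the shift has a median of -4.0 kcal/mol, eight of ten from -5.5 kcal/mol to -2.6 kcal/mol; this step, one of those counted, lies under that span. With a further step of this class in hand, take 4.0 kcal/mol off the value at B3LYP-D3(BJ)/def2-SVP, and the result estimates that step's reaction energy at ωB97M-V/def2-TZVP; 1.5 kcal/mol is the margin, that span's farthest reach from its median; what the margin covers is the shift's spread among the counted steps, not the error of either level. For this step the rule yields -18.9 kcal/mol less 4.0 kcal/mol, that is -22.9 kcal/mol; the calculation at ωB97M-V/def2-TZVP has -26.0 kcal/mol, 3.1 kcal/mol away, outside the margin; without the median shift the two values lie 7.1 kcal/mol apart.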